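Look at the ring of five reacting atoms in which the bonds change, and find them in the reaction as drawn: `CC(=O)/[CH:1]=[N+:3](/C)[O-:9].O=[N+]([O-])/[CH:2]=[CH:6]/C(F)(F)F>>CC(=O)[C@H:1]1[N:3](C)[O:9][C@H:6](C(F)(F)F)[C@H:2]1[N+](=O)[O-]`. Going round that ring, you meet C1, N3, O9, C6 and C2. As drawn, from left to right, this step is a 1,3-dipolar cycloaddition of a nitrone to an alkene. Now read the structures. C1 carries an acetyl group and N3 a methyl group. On the alkene, C2 carries the nitro group and C6 the trifluoromethyl group. What has to happen? Two bonds must form, C1-C2 and O9-C6, and that closes the ring. C1-N3 drops to a single bond, and C2-C6 drops to a single bond. The transition state we are looking at is exo, with the acetyl carbonyl group s-trans to the reacting C1-N3 double bond.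

So how high is the barrier? And when one saddle point can be quoted as several numbers, what does each of them count? Let us settle the ground rules. Our starting point is the setting, unless another is named: electronic energy, ωB97M-V/def2-TZVP//B3LYP-D3(BJ)/def2-SVP, the gas phase, with a barrier measured from the separated molecules. Begin with the bare electronic energy, where the calculation gives a barrier of 8.1 kcal/mol in electronic energy above the separated molecules at ωB97M-V/def2-TZVP//B3LYP-D3(BJ)/def2-SVP in the gas phase.

What comes next? Zero-point vibration, and with it you read a barrier of 9.2 kcal/mol in electronic energy with zero-point energy above the separated molecules at ωB97M-V/def2-TZVP//B3LYP-D3(BJ)/def2-SVP in the gas phase. Turn to enthalpy, and you find a barrier of 8.7 kcal/mol in enthalpy above the separated molecules at ωB97M-V/def2-TZVP//B3LYP-D3(BJ)/def2-SVP in the gas phase.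

Now for the quantity people often mean when they say "the barrier". The free energy of activation is the free energy of the saddle point minus that of the separated molecules, both taken in the same standard state. For this saddle point you get a barrier of 23.2 kcal/mol in free energy (harmonic, 1 atm) above the separated molecules at ωB97M-V/def2-TZVP//B3LYP-D3(BJ)/def2-SVP in the gas phase.

How are the low modes handled? Change that treatment, and you arrive at a barrier of 23.8 kcal/mol in free energy (low modes after Grimme, 1 atm) above the separated molecules at ωB97M-V/def2-TZVP//B3LYP-D3(BJ)/def2-SVP in the gas phase.

What does the standard state do? Take the harmonic treatment again, and the calculation yields a barrier of 21.3 kcal/mol in free energy (harmonic, 1 M) above the separated molecules at ωB97M-V/def2-TZVP//B3LYP-D3(BJ)/def2-SVP in the gas phase. Return to the Grimme treatment, and you have a barrier of 21.9 kcal/mol in free energy (low modes after Grimme, 1 M) above the separated molecules at ωB97M-V/def2-TZVP//B3LYP-D3(BJ)/def2-SVP in the gas phase.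

And where does the step lead? The step shows a -27.3 kcal/mol reaction energy in electronic energy between the minima at the two ends of the path at ωB97M-V/def2-TZVP//B3LYP-D3(BJ)/def2-SVP in the gas phase. The path shows a -19.3 kcal/mol reaction energy in electronic energy between the minima at the two ends of the path at B3LYP-D3(BJ)/def2-SVP in the gas phase.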